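`C[Si](C)(C)[C:2](=[CH2:9])[CH2:6][O:7][C:5]#[N:4]`

Six atoms make the ring in which the bonds change: at the saddle point N4, C5, O7, C6, C2 and C9 form a ring of six. Let us put the two ends on the board. On the left stands `[CH2:9]=[C:2]([CH2:6][O:7][C:5]#[N:4])[Si](C)(C)C`. There C2 carries the trimethylsilyl group, holds the methylene end C9 through a double bond, and is joined to C6, and C6 leads through O7 to the cyano group, C5 and N4. On the right stands `[CH2:6]=[C:2]([CH2:9][N:4]=[C:5]=[O:7])[Si](C)(C)C`, where C9 carries N4 and C5 stands between N4 and O7.

N4-C9 forms as a new bond, and O7-C6 breaks. C5-O7 rises to a double bond, and C6-C2 rises to a double bond. N4-C5 drops to a double bond, and C2-C9 drops to a single bond.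

We work from one set of geometries. The saddle point and the minima on both sides were optimised at B3LYP-D3(BJ)/def2-SVP in the gas phase. Each other level on our board, B3LYP-D3(BJ)/def2-TZVP, M06-2X/6-31G(d), M06-2X/def2-TZVP and ωB97M-V/def2-TZVP, is a single point on those geometries. How high does this saddle point stand at each of these levels? How far does the number differ from one level to the next? And where do the two ends lie at each of them?

A word on our convention: what follows is electronic energy at B3LYP-D3(BJ)/def2-SVP in the gas phase wherever nothing else is named, with each barrier counted from the reactant at its lowest located minimum.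

We write the shifts down ahead of the barriers, each one counted from the geometry's own level. We begin with the level that keeps the functional's name and changes the basis set: in the calculation, going from B3LYP-D3(BJ)/def2-SVP to B3LYP-D3(BJ)/def2-TZVP//B3LYP-D3(BJ)/def2-SVP, in electronic energy in the gas phase, lowers the barrier, counted from the reactant at its lowest located minimum, by 2.2 kcal/mol. Now we turn to a second functional, taken with two basis sets. Here going from B3LYP-D3(BJ)/def2-SVP to M06-2X/6-31G(d)//B3LYP-D3(BJ)/def2-SVP, in electronic energy in the gas phase, raises the barrier, counted from the reactant at its lowest located minimum, by 8.0 kcal/mol. With its other basis set, going from B3LYP-D3(BJ)/def2-SVP to M06-2X/def2-TZVP//B3LYP-D3(BJ)/def2-SVP, in electronic energy in the gas phase, raises the barrier, counted from the reactant at its lowest located minimum, by 6.8 kcal/mol. A third functional closes the row: going from B3LYP-D3(BJ)/def2-SVP to ωB97M-V/def2-TZVP//B3LYP-D3(BJ)/def2-SVP, in electronic energy in the gas phase, raises the barrier, counted from the reactant at its lowest located minimum, by 4.1 kcal/mol.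

Now the barriers as computed, in the same order of levels, with the geometry's own at the head of the row. On the geometries optimised at B3LYP-D3(BJ)/def2-SVP, the saddle point's and those of the minima on both sides, the barrier in electronic energy above the reactant at its lowest located minimum in the gas phase comes to 15.2 kcal/mol at B3LYP-D3(BJ)/def2-SVP, 12.9 kcal/mol at B3LYP-D3(BJ)/def2-TZVP, 23.1 kcal/mol at M06-2X/6-31G(d), 21.9 kcal/mol at M06-2X/def2-TZVP and 19.3 kcal/mol at ωB97M-V/def2-TZVP.

The two ends of the arrow get a row of their own. Where does `C=C(CN=C=O)[Si](C)(C)C` stand against `C=C(COC#N)[Si](C)(C)C`? At the head of this row the calculation gives a reaction energy in electronic energy between the separate, relaxed molecules of the two sides at B3LYP-D3(BJ)/def2-SVP in the gas phase that comes to -30.0 kcal/mol. The next entry is a reaction energy in electronic energy between the separate, relaxed molecules of the two sides at B3LYP-D3(BJ)/def2-TZVP//B3LYP-D3(BJ)/def2-SVP in the gas phase that comes to -28.0 kcal/mol. For the second functional we write a reaction energy in electronic energy between the separate, relaxed molecules of the two sides at M06-2X/6-31G(d)//B3LYP-D3(BJ)/def2-SVP in the gas phase that comes to -23.7 kcal/mol. Its other basis set brings a reaction energy in electronic energy between the separate, relaxed molecules of the two sides at M06-2X/def2-TZVP//B3LYP-D3(BJ)/def2-SVP in the gas phase that comes to -24.3 kcal/mol. The row ends on a reaction energy in electronic energy between the separate, relaxed molecules of the two sides at ωB97M-V/def2-TZVP//B3LYP-D3(BJ)/def2-SVP in the gas phase that comes to -25.5 kcal/mol.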